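How do a nitrile sulfide and a bromoalkyne combine into a ring, and how high is the barrier on the way? In `COc1ccc([C:8]#[N+:3][S-:6])cc1`, C8 carries a phenyl ring with a methoxy group para to C8 and is joined to N3, which bears the formal positive charge; S6, bonded to N3, bears the formal negative charge. C8, N3 and S6 make a chain of three atoms, with C8 and S6 as its two ends. In `C[C:9]#[C:1]Br`, C9 carries a methyl group, C1 carries the bromine, and the two carbons share a triple bond.

The product is `COc1ccc(-[c:8]2[n:3][s:6][c:1](Br)[c:9]2C)cc1`. Its new ring is five-membered. In that ring the aryl group stands on C8, the methyl group on C9 and the bromine on C1, while S6 is bonded to both N3 and C1. The drawing pairs C8 with C9, the two carbons that bear the aryl and methyl groups, and S6 with C1, the sulfur and the carbon that bears the bromine. Two bonds form: C8-C9 and S6-C1. N3 gains no new partner as drawn. C8-N3 and C9-C1 are drawn as triple bonds on the left and as ring bonds on the right. The step drawn here, read from left to right, is a 1,3-dipolar cycloaddition of a nitrile sulfide to an alkyne. The path has a single stage.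

With the bonds named, the energies come next. What follows is electronic energy at B3LYP-D3(BJ)/def2-SVP in the gas phase wherever nothing else is named, with each barrier counted from the complex of the two partners. The bond orders are of Wiberg's kind, in the IAO basis.

How high is the barrier? The climb comes out as a barrier of 18.0 kcal/mol in electronic energy above the complex of the two partners at B3LYP-D3(BJ)/def2-SVP in the gas phase. Right beside it stands a barrier of 20.0 kcal/mol in electronic energy above the complex of the two partners at ωB97M-V/def2-TZVP//B3LYP-D3(BJ)/def2-SVP in the gas phase.

Where does the transition state lie? The transition state lies at 25% of the stretch of the path in which the bonds change. Which distances and bond orders do C8-C9 and S6-C1 have there? At 25% of the stretch of the path in which the bonds change the electronic energy at B3LYP-D3(BJ)/def2-SVP in the gas phase is 18.0 kcal/mol above the complex of the two partners, with C8-C9 at 2.43 Å (bond order 0.19), S6-C1 at 2.62 Å (0.25). Is the transition state early or late? Judged by how far the bond changes have come, the transition state is early.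

Then the bonds to look at are again C8-C9 and S6-C1: at 99% of the stretch of the path in which the bonds change the electronic energy at B3LYP-D3(BJ)/def2-SVP in the gas phase is 54.2 kcal/mol below the complex of the two partners, with C8-C9 at 1.50 Å (bond order 1.14), S6-C1 at 1.87 Å (1.08). At 99% of that stretch the path is not yet at its end: the energy there lies 17.6 kcal/mol above the minimum at the product end of the path. The calculation gives a reaction energy of -71.8 kcal/mol in electronic energy between the minima at the two ends of the path at B3LYP-D3(BJ)/def2-SVP in the gas phase. This step's reaction energy is better taken from ωB97M-V/def2-TZVP, which on the same geometries gives -80.8 kcal/mol.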